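Start with the groups on the reacting atoms in `[N-:6]=[N+:2]=[O:3].C=CCOC(=O)[CH:7]=[CH2:8]>>C=CCOC(=O)[C@@H:7]1[O:3][N:2]=[N:6][CH2:8]1`. The step drawn here, read from left to right, is a 1,3-dipolar cycloaddition of nitrous oxide to an alkene. What does each side hold? On the left stands nitrous oxide, a chain of three atoms: N6 at one end with a formal minus charge, N2 in the middle with a formal plus charge, O3 at the other end. Beside it stands allyl acrylate, an ester with two carbon-carbon double bonds. Which of them reacts? C7-C8, the one attached to the ester carbonyl carbon. C7 carries that ester group and one hydrogen, and C8 is a methylene end with two hydrogens. On the right stands a single neutral molecule, a five-membered ring of C7, O3, N2, N6 and C8. What is new there? Two bonds form between the partners: O3-C7 and N6-C8. What is gone? No atom leaves its partner: O3-N2 drops to a single bond, C7-C8 drops to a single bond, and the formal charges on N6 and N2 are gone. C7 now carries four different groups, namely hydrogen, the ester group, O3 and C8, and the drawing shows one of its two mirror-image forms.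

A reaction energy is the difference between the separate, relaxed molecules of the two sides; electronic energies in the gas phase are used throughout; the two levels differ in how the energy is computed, not in the structures: the geometries are those of B3LYP-D3(BJ)/def2-SVP. From B3LYP-D3(BJ)/def2-SVP to B3LYP-D3(BJ)/def2-TZVP this step's reaction energy goes from -5.1 kcal/mol to -0.9 kcal/mol: a shift of +4.2 kcal/mol. Over 152 counted steps of this class, the shift has a median of +4.0 kcal/mol, eight of ten from +3.4 kcal/mol to +4.7 kcal/mol; among those counted, this step lies inside that span. On a further step of the class, the estimate of the reaction energy at B3LYP-D3(BJ)/def2-TZVP is the value at B3LYP-D3(BJ)/def2-SVP plus 4.0 kcal/mol, give or take 0.7 kcal/mol, as far as that span reaches from the median; such a margin covers the move from one level to the other and says nothing of the error left at the second. Applied to this step, the rule turns -5.1 kcal/mol into -1.1 kcal/mol (plus 4.0 kcal/mol), where B3LYP-D3(BJ)/def2-TZVP gives -0.9 kcal/mol; the difference, 0.2 kcal/mol, is inside the margin.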